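`C[N+:9]([B-:3](F)(F)[CH2:8][C:7](C(F)(F)F)=[CH2:2])=[CH2:1]>>C[N:9]([B:3](F)F)[CH2:1][CH2:2][C:7](C(F)(F)F)=[CH2:8]`

`C[N+:9]([B-:3](F)(F)[CH2:8][C:7](c1ccco1)=[CH2:2])=[CH2:1]>>C[N:9]([B:3](F)F)[CH2:1][CH2:2][C:7](c1ccco1)=[CH2:8]`

The two reactions shown share their class: either one, taken from left to right as drawn, is a transfer of the allyl group from boron to the imine carbon within the adduct of an allylborane with an imine, over a ring of six, giving an aminoborane.

The trifluoromethyl member and the 2-furyl member share one frame: a nitrogen, N9, bearing a methyl group, a boron, B3, bearing two fluorines, and an allyl unit made of C8, C7 and C2. On the left-hand side of each reaction stands one molecule in which N9 carries a positive formal charge and B3 a negative one. B3 is bonded to N9 and to C8, N9 is double-bonded to the methylene carbon C1, and C7 is double-bonded to the methylene carbon C2. On the right-hand side stands an aminoborane with neither formal charge, in which a chain runs from N9 through C1 and C2 to C7, and C8 is a terminal methylene carbon. The C2-C1 bond is new on the right-hand side, and the C8-B3 bond is gone. N9-C1 and C2-C7 are double on the left and single on the right, while C7-C8 is single on the left and double on the right. The one group that is changed stands on C7: a trifluoromethyl group in the trifluoromethyl member, and in the 2-furyl member a furan ring joined through the carbon next to its oxygen. On each side that group sits on C7, an atom whose bonds to C2 and C8 change, and one bond away from C2 and C8, the two carbons at which C2-C1 forms and C8-B3 breaks.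

Two reaction energies within 1.0 kcal/mol of each other are too close to call; otherwise the more negative one is named as the lower; either member's reaction energy is a difference between the reactant and the product, each at its lowest located minimum: right-hand side less left-hand side; what is compared throughout is the electronic reaction energy at B3LYP-D3(BJ)/def2-SVP; the structures of reactants and products were optimised once, in the gas phase, and both media use them.

Taken in the gas phase, the reaction energy is -21.6 kcal/mol in the trifluoromethyl member's case and -23.4 kcal/mol in the 2-furyl member's: the 2-furyl member is lower in reaction energy by 1.8 kcal/mol.

The reaction energies in a conductor-like polarizable continuum model of toluene are -19.0 kcal/mol (the trifluoromethyl member) and -20.1 kcal/mol (the 2-furyl member), so that the 2-furyl member lies 1.1 kcal/mol lower.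

Subtracting the trifluoromethyl member's reaction energy from the 2-furyl member's gives the energy of a formal exchange: the 2-furyl member's reaction forwards, the trifluoromethyl member's backwards.

As the medium changes, the trifluoromethyl member's reaction energy shifts by +2.6 kcal/mol, the 2-furyl member's by +3.3 kcal/mol; with its sign, the difference is -1.8 kcal/mol before and -1.1 kcal/mol after the change, 0.7 kcal/mol apart.

Within the class (182 counted pairs from 134 reactions), the median shift of a reaction energy is 3.0 kcal/mol in size, the median change of a difference 0.3 kcal/mol; eight in ten differences change by 0.6 kcal/mol or less; ranking is possible in the gas phase for 102 pairs: in the conductor-like model of toluene the ranking comes out the same in 95, opposite in none, too close to call in 7; this pair is one of the pairs counted for the class.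

For one more pair from the class, no correction is applied: the difference in the gas phase is taken over in the conductor-like model of toluene, and eight times out of ten that misses by 0.6 kcal/mol or less; of the 102 ranked pairs the ranking survives in 95; single reaction energies are shifted at least twice as much, 3.0 kcal/mol against 0.3 kcal/mol in the median; the accuracy of the continuum model is not what these counts test.

For this pair the rule is off by 0.7 kcal/mol, a miss outside the 0.6 kcal/mol that covers eight pairs in ten; the ranking is the same both times: the 2-furyl member lies lower in the gas phase and in the conductor-like model of toluene.

How often such an estimate holds was counted on some computed cases of the class; for further cases it may hold less often.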